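Notes to self, the two reactions as drawn. The 2-pyridyl member: `[CH3:3][OH:4].FC(F)[C:6](c1ccccn1)=[O:9]>>[CH2:3]=[O:4].FC(F)[C@@H:6](c1ccccn1)[OH:9]`. The 1,3-dioxolan-2-yl member: `[CH3:3][OH:4].FC(F)[C:6](C1OCCO1)=[O:9]>>[CH2:3]=[O:4].FC(F)[C@H:6](C1OCCO1)[OH:9]`. The two reactions shown share their class: either one, taken from left to right as drawn, is an uncatalysed transfer of two hydrogens from an alcohol to a carbonyl group.

Same in both: methanol stands on the left-hand side and formaldehyde on the right-hand side, and the bond changes are identical. In methanol, C3 carries H3 and O4 carries H4. The other molecule on the left is a ketone, with C6 double-bonded to O9 and a difluoromethyl group on C6. Beside formaldehyde on the right stands a secondary alcohol, where C6 holds the former H3 and O9 holds the former H4. New on the right-hand side: H3-C6 and H4-O9. Gone from the left-hand side: H3-C3 and O4-H4. C3-O4 rises to a double bond, and C6-O9 drops to a single bond. C6 is drawn with a defined configuration in each right-hand product.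

The one change from member to member is the group on C6. The 2-pyridyl group is a six-membered ring with one nitrogen, joined through the ring carbon beside that nitrogen. The 1,3-dioxolan-2-yl group is a five-membered ring with two oxygens, joined through the ring carbon between them. Either group sits directly on C6, an atom whose bonds change: on the left it is attached to the carbonyl carbon, and on the right to the carbon that carries the former H3 and the hydroxyl oxygen O9.

A difference of 1.0 kcal/mol or less is too close to call; above that, the lower reaction energy is the more negative or less positive one; neither the kind of energy nor the medium changes: each number is an electronic reaction energy in the gas phase; the structures of reactants and products were optimised once, at B3LYP-D3(BJ)/def2-SVP, and both levels use them; for both members the reaction energy is taken between the separate, relaxed molecules of the two sides, right-hand side less left-hand side.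

For the reaction energy at B3LYP/def2-SVP the calculation returns -0.4 kcal/mol for the 2-pyridyl member and -4.6 kcal/mol for the 1,3-dioxolan-2-yl member; the 1,3-dioxolan-2-yl member's reaction energy is the lower of the two, by 4.2 kcal/mol.

At B3LYP-D3(BJ)/def2-SVP, -1.5 kcal/mol is computed as the reaction energy of the 2-pyridyl member, -5.6 kcal/mol as that of the 1,3-dioxolan-2-yl member: a difference of 4.1 kcal/mol, and the 1,3-dioxolan-2-yl member lies lower.

Run the 1,3-dioxolan-2-yl member's reaction forwards and the 2-pyridyl member's backwards, on paper: the energy of that exchange is the 1,3-dioxolan-2-yl member's reaction energy less the 2-pyridyl member's.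

On going from B3LYP/def2-SVP to B3LYP-D3(BJ)/def2-SVP the reaction energy of the 2-pyridyl member shifts by -1.1 kcal/mol, the one of the 1,3-dioxolan-2-yl member by -1.0 kcal/mol; the difference was -4.2 kcal/mol and becomes -4.1 kcal/mol: a change of 0.1 kcal/mol.

Within the class (249 counted pairs from 225 reactions), the median sizes are 0.6 kcal/mol for the shift of a reaction energy and 0.2 kcal/mol for the change of a difference; in eight pairs out of ten the change stays at 0.4 kcal/mol or less; 162 pairs can be ranked at B3LYP/def2-SVP, and at B3LYP-D3(BJ)/def2-SVP the ranking is unchanged in 152, reversed in none and lost, as too close, in 10; this pair was itself counted.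

If the pair is a new one of this class, take the difference as it stands at B3LYP/def2-SVP and use that value at B3LYP-D3(BJ)/def2-SVP: eight pairs out of ten stay within 0.4 kcal/mol; the lower member stays the lower in 152 of 162 pairs that can be ranked; the 0.2 kcal/mol of a difference compares with 0.6 kcal/mol for a reaction energy on its own: at least double; what is measured is the change of level, not the error of either level.

This pair: a change of 0.1 kcal/mol in the difference, within the 0.4 kcal/mol that covers eight pairs in ten; and the 1,3-dioxolan-2-yl member keeps the lower reaction energy from B3LYP/def2-SVP to B3LYP-D3(BJ)/def2-SVP.

How often such an estimate holds was counted on some computed cases of the class; for further cases it may hold less often.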